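Here is what the forecaster looked at: `O=S(c1ccc(-c2c(scc2-c2ccc(F)cc2)C([OH:5])(C)C)cc1)(=O)C.c1[n+:1]([C:3](C)=O)ccc(c1)N(C)C.[O-:2]C(=O)C>>c1(S(=O)(=O)C)ccc(cc1)-c1c(csc1C(C)([O:5][C:3](C)=O)C)-c1ccc(F)cc1.[OH:2]C(C)=O.c1(cc[n:1]cc1)N(C)C`. As drawn, the step is an acyl transfer from an acyl pyridinium ion to an alcohol, with a carboxylate taking the proton. The forecaster had the drawings, the bonds that change, the method and what was asked, but no number. The forecaster pictured O5 attacking the carbonyl carbon C3 and the acetate taking H5.

I read the drawing for myself before going on. In the substrate O5 carries H5. O5 sits on a carbon with two methyl groups, and that carbon is bonded to a thiophene ring. In the acetyl dimethylaminopyridinium C3 is bonded to N1, and N1 bears the formal positive charge. O2 bears the negative charge of the acetate. So O5-C3 forms and H5-O2 forms. C3-N1 breaks and O5-H5 breaks. On the product side N1 belongs to a neutral pyridine ring.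

Now the barrier. The forecaster pictured the reactants as a tight ion pair. It reasoned that charge attraction would stabilise that pair strongly. It argued that reaching the transition state would give up part of this attraction. The forecaster judged the acetylpyridinium cation a very strong electrophile. It mistakenly credited the dimethylamino group with making the pyridine a reasonable leaving group, when that donor in fact makes it a poorer one, although the forecaster did note that the group would stabilise the cation somewhat. It expected the two methyl groups and the thiophene ring with its aryl neighbour to hinder the approach of O5 to C3. That hindrance should raise the barrier. The forecaster inferred a single figure for the barrier from these points.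

Then the proton. The forecaster reasoned that a tertiary alkoxide on its own would be a stronger base than acetate. It thought an early transfer would be unfavourable. It reasoned that O5 would become much more acidic as it bonded to the cationic acyl carbon. The proton should then move toward O2. The forecaster pictured the proton nearly shared between the two oxygens. It assumed that carbon-oxygen bond formation would drive the transfer. Its two lengths would put H5 slightly closer to O2 than to O5.

Now I open the calculation. The neural network potential OrbMol v2 produced energies and coordinates. The potential stands in for ωB97M-V with def2-TZVPD. A small network taught on like steps at the potential's target DFT level adjusted the electronic energies and left the geometries unchanged. The scale is gas-phase electronic energy, from the reactant-side minimum; at the reactant end the molecules lie together as one complex.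

How high is the climb? The calculation yields a 12.5 kcal/mol barrier. The blind forecast of 13.0 kcal/mol for the barrier lies 0.5 kcal/mol over the calculated value. For the step as a whole I note a -10.2 kcal/mol reaction energy from one end of the path to the other, the products staying together as one complex. One arrangement and conformer of the partners was followed, and a lower one may exist.

Next I look at the carbonyl carbon. The bond orders are Wiberg's, from GFN2-xTB. The computed structure shows an O5-C3 distance of 2.00 Å in the transition structure and C3-N1 at 1.52 Å at the saddle point. C3 shows an O5-C3 bond order of 0.32 and a C3-N1 bond order of 0.84. For comparison, I set beside these O5-C3 at 1.35 Å in the path's last minimum and C3-N1 at 1.44 Å at the path's start.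

Now the proton. H5 carries an O5-H5 bond order of 0.20 at the saddle point and an H5-O2 bond order of 0.63.

I take O5-H5 now. I see O5-H5 at 1.00 Å at the path's start and O5-H5 at 1.43 Å at the transition state. The guess of 1.26 Å for O5-H5 is 0.17 Å shorter than the calculated value.

That leaves H5-O2. I have H5-O2 of length 0.97 Å at the product end and H5-O2 at 1.07 Å at the saddle point. The forecast of 1.17 Å for H5-O2 is 0.10 Å longer than the calculated value. Electronic energies contain no zero-point energy, and a hydrogen moves in this step. At the end of this path the pyridine has left the carbon; a shallow tetrahedral adduct on the way is not ruled out at the reference level.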